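Start with the groups you can read off the drawing: in the step as drawn, `N#CC[C:6]1=[CH:4][C:9](=O)[C@H:2]1C#N>>N#CC/[C:6]([CH:4]=[C:9]=O)=[CH:2]\C#N`, a cyano group sits on C2, a cyanomethyl group sits on C6, and the carbonyl oxygen sits on C9, next to C2. As drawn, from left to right, this step is an electrocyclic ring opening of a cyclobutenone to a vinylketene. What is the molecule on the left? It is a four-membered ring ketone with one carbon-carbon double bond in the ring and one stereocentre, the carbon that carries the cyano group. How are the atoms joined? C2 is bonded to both C9 and C6, and C6 is double-bonded to C4; C2 and C4 each bear one hydrogen. And the molecule on the right? It is an open chain, with a ketene unit made up of C4, C9 and the oxygen. C6 links that unit to an alkene carbon, C2, which bears the cyano group and its hydrogen and is no stereocentre on this side. Which bond is gone? C9-C2 breaks. Which bonds change their drawn order? C6-C2 rises to a double bond, C9-C4 rises to a double bond, and C4-C6 drops to a single bond. By reaction energy is meant the difference between the minima at the two ends of the path; the energies are electronic, in the gas phase; one set of geometries, optimised at B3LYP-D3(BJ)/def2-SVP, serves both levels. The reaction energy of this step is -8.4 kcal/mol at M06-2X/def2-TZVP, -5.8 kcal/mol at ωB97M-V/def2-TZVP; the shift is +2.6 kcal/mol. For this class (127 counted steps), the shift has its median at +2.6 kcal/mol; +2.1 kcal/mol to +3.4 kcal/mol holds eight of ten; among those counted, this step lies inside that span. For a further step in this class, the class's rule gives that step's reaction energy at ωB97M-V/def2-TZVP as the one at M06-2X/def2-TZVP plus 2.6 kcal/mol, give or take 0.8 kcal/mol (how far that span reaches from its median); what the margin covers is the shift's spread among the counted steps, not the error of either level. Worked on this step, -8.4 kcal/mol plus 2.6 kcal/mol makes -5.8 kcal/mol: the value at ωB97M-V/def2-TZVP, to the tenth.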